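Here is the step as drawn, and I want you to read it from the structures: `CC[N+:8](=[CH2:4])[O-:7].Fc1cc(F)cc([C:9]#[N:6])c1>>CC[N:8]1[CH2:4][N:6]=[C:9](c2cc(F)cc(F)c2)[O:7]1`. What sits on the reacting atoms? In the left-hand molecule you find an ethyl group on N8, which carries the formal plus charge, and O7, bonded to N8, carries the formal minus charge. C4 is a methylene end, with two hydrogens and no other substituent. In the right-hand molecule, the cyano group is attached to a benzene ring through C9, and N6 is its terminal atom, with no substituent at all. Two fluorine atoms stand on that ring, each meta to the ring carbon that bears the cyano group.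

As drawn, from left to right, this step is a 1,3-dipolar cycloaddition of a nitrone to a nitrile.

Which bonds must change, then? You join the nitrone's two termini, C4 and O7, to the two atoms of the cyano group. C4-N6 forms, and O7-C9 forms: two new bonds, each linking one molecule to the other. C4-N8, a double bond as drawn, drops to a single bond. N6-C9, a triple bond as drawn, drops to a double bond. What do you have in the product? You have a five-membered ring of O7, N8, C4, N6 and C9 with no formal charges. C4 is now a methylene group between two nitrogens, N8 bears the ethyl group, and C9 bears the difluorinated benzene ring and a double bond to N6.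

The geometries come from B3LYP-D3(BJ)/def2-SVP; the barriers, electronic energies in the gas phase, count from the separated molecules. Between B3LYP-D3(BJ)/def2-SVP and B3LYP-D3(BJ)/def2-TZVP this step's barrier moves by +5.2 kcal/mol: from 6.9 kcal/mol to 12.1 kcal/mol. Among the 36 steps of its class computed alike the median move is +4.7 kcal/mol; between +4.1 kcal/mol and +5.8 kcal/mol lie eight of ten: this step lies inside that span. Add the class's median to a barrier at B3LYP-D3(BJ)/def2-SVP: in eight of ten or more of these steps the sum lay within 1.1 kcal/mol of the barrier at B3LYP-D3(BJ)/def2-TZVP; on a next step of the class allow for as much. For this step the sum is 11.6 kcal/mol and the barrier at B3LYP-D3(BJ)/def2-TZVP 12.1 kcal/mol: 0.5 kcal/mol apart, within the allowance; taken as it is, the barrier at B3LYP-D3(BJ)/def2-SVP misses that at B3LYP-D3(BJ)/def2-TZVP by 5.2 kcal/mol; this step is one of the 36 steps counted.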